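How high is the barrier of the step `CCCC[N:2](C)C.C[CH2:6][F:5]>>CCCC[N+:2](C)(C)[CH2:6]C.[F-:5]`, and what does its transition state look like?

The forecaster pictured N2 attacking C6 from the side opposite F5. The forecaster reasoned that fluoride would be a very poor leaving group at saturated carbon. It argued that the short, strong carbon-fluorine bond and a poorly stabilised negative charge on the departing fluoride should push the barrier up. The surrounding medium should help the separation of charge, but the forecaster judged that the strength of the carbon-fluorine bond would dominate. A poor leaving group and a process that separates charge should give a late transition state. The forecaster expected the carbon-fluorine bond to be stretched considerably before fluoride departs, and it thought the nitrogen-carbon bond would be well on its way to forming. The transition state should then look like the product.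

Now the structures as drawn. N2 bears a butyl group and two methyl groups. C6 is the methylene carbon of the ethyl group and carries F5. N2-C6 forms and C6-F5 breaks. On the right, N2 has a formal positive charge and F5 stands alone as an anion.

The step drawn here, read from left to right, is a Menshutkin reaction (an amine with an alkyl halide).

Partner A is `CCCC[N:2](C)C`, which bears N2, and partner B is `C[CH2:6][F:5]`, which bears F5 and C6.

Energies are given in electronic energy at ωB97M-V/def2-TZVP//B3LYP-D3(BJ)/ma-def2-SVP (with p functions on hydrogen) in a conductor-like polarizable continuum model of acetonitrile, unless something else is named, and a barrier is counted from the complex of the two partners; the geometries were optimised in that medium too.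

The calculation locates a saddle point between the two ends of the path. Along the path the bonds change in one stage. The optimised saddle point has a single imaginary frequency of 501i cm-1.

How high does that saddle point stand? In the calculation, with the saddle point and the minima on both sides kept as optimised at B3LYP-D3(BJ)/ma-def2-SVP (with p functions on hydrogen), the barrier in electronic energy above the complex of the two partners in a conductor-like polarizable continuum model of acetonitrile comes to 20.3 kcal/mol at B3LYP-D3(BJ)/ma-def2-SVP (with p functions on hydrogen), 22.7 kcal/mol at B3LYP-D3(BJ)/def2-TZVP, 28.6 kcal/mol at M06-2X/def2-TZVP, 27.4 kcal/mol at ωB97X-D/def2-TZVP and 26.6 kcal/mol at ωB97M-V/def2-TZVP. The blind forecast of 32.0 kcal/mol for the barrier in electronic energy above the complex of the two partners at ωB97M-V/def2-TZVP//B3LYP-D3(BJ)/ma-def2-SVP (with p functions on hydrogen) in a conductor-like polarizable continuum model of acetonitrile was 5.4 kcal/mol too high.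

Between the two ends of the path, the calculation has a reaction energy of -4.7 kcal/mol in electronic energy between the minima at the two ends of the path at ωB97M-V/def2-TZVP//B3LYP-D3(BJ)/ma-def2-SVP (with p functions on hydrogen) in a conductor-like polarizable continuum model of acetonitrile.

What does each partner pay to reach the geometry of the saddle point? The electronic distortion energy of partner A at B3LYP-D3(BJ)/ma-def2-SVP (with p functions on hydrogen) in a conductor-like polarizable continuum model of acetonitrile, 1.0 kcal/mol, is smaller than that of partner B, 34.0 kcal/mol. Against this cost stands an electronic interaction energy of -16.5 kcal/mol between the two distorted partners at the transition state at B3LYP-D3(BJ)/ma-def2-SVP (with p functions on hydrogen) in a conductor-like polarizable continuum model of acetonitrile.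

On the orbital side, the gap from the HOMO of partner B to the LUMO of partner A at B3LYP-D3(BJ)/ma-def2-SVP (with p functions on hydrogen), 9.5 eV, is larger than the gap from the HOMO of partner A to the LUMO of partner B at B3LYP-D3(BJ)/ma-def2-SVP (with p functions on hydrogen), 6.2 eV. Turning to the medium, going from the gas phase to a conductor-like polarizable continuum model of acetonitrile at B3LYP-D3(BJ)/ma-def2-SVP (with p functions on hydrogen), both on the geometries optimised in a conductor-like polarizable continuum model of acetonitrile, in electronic energy, lowers the barrier, counted from the separated molecules, by 13.5 kcal/mol.

Next come the two bonds themselves, beginning with the bond to fluorine. The optimised structures have C6-F5 at 1.42 Å at the reactant end of the path and C6-F5 at 1.92 Å at the transition state. The forecast of 2.00 Å for C6-F5 was 0.08 Å too long, which counts as a hit.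

For the bond to nitrogen, the path gives N2-C6 at 1.53 Å at the product end of the path and N2-C6 at 2.15 Å at the transition state. The forecast of 1.95 Å for N2-C6 was 0.20 Å too short.

What remains is the electronic picture of the saddle point. Bond orders are Wiberg bond orders in the IAO basis and charges are IAO charges, at B3LYP-D3(BJ)/ma-def2-SVP (with p functions on hydrogen). Between the partners, partner A has given up 0.30 e of charge at the transition state, and partner B has taken up 0.30 e of charge at the transition state. The two changing bonds stand at an N2-C6 bond order of 0.37 at the transition state and a C6-F5 bond order of 0.36.

How far have they come? N2-C6 has covered 40% of the way to its product bond order, and C6-F5 has covered 57% of the way to its product bond order. The two forming and breaking bonds have made 49% of their change in bond order on average. The blind forecast that the transition state would be late does not hold: the transition state is central.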